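Six atoms make up the ring at the saddle point of this step, `C=[C:7](/[CH:2]=[C:3](\N)NC)[CH2:6][NH2:4]>>[NH:4]=[CH2:6].C=[C:7]=[CH:2][CH:3](N)NC`: going round, H4, C3, C2, C7, C6 and N4. Now the drawn reactant, `C=[C:7](/[CH:2]=[C:3](\N)NC)[CH2:6][NH2:4]`. N4 carries H4 and is bonded to the methylene carbon C6, and C6 is bonded to C7. C7 also bears a terminal methylene group and is bonded to C2. C2 is double-bonded to C3, and C3 bears an amino group and a methylamino group. H4 has to pass from N4 to C3. So C3-H4 forms, and N4-H4 and C6-C7 break. C6-N4 rises to a double bond, C7-C2 rises to a double bond, and C3-C2 drops to a single bond. One molecule goes in and two come out, `C=N` and `C=C=CC(N)NC`.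

Where the geometries come from: the saddle point and the minima on both sides were optimised at B3LYP-D3(BJ)/def2-SVP, and each other level here is a single point on those geometries. Open questions for this one saddle point: how high does it lie above the reactant end of the path, how large is the reaction energy, and how far apart do the levels put these numbers?

Energies are given in electronic energy at B3LYP-D3(BJ)/def2-SVP in the gas phase, unless something else is named, and a barrier is counted from the minimum at the reactant end of the path. Starting from the geometry's own level, the calculation has a 72.8 kcal/mol barrier in electronic energy above the minimum at the reactant end of the path at B3LYP-D3(BJ)/def2-SVP in the gas phase. For the step as drawn there is a 44.3 kcal/mol reaction energy in electronic energy between the minima at the two ends of the path at B3LYP-D3(BJ)/def2-SVP in the gas phase.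

Now the other levels one at a time, starting with the one that shares its basis set with the geometry's level. Its single point has a 74.0 kcal/mol barrier in electronic energy above the minimum at the reactant end of the path at B3LYP/def2-SVP//B3LYP-D3(BJ)/def2-SVP in the gas phase. Across the step it has a 42.8 kcal/mol reaction energy in electronic energy between the minima at the two ends of the path at B3LYP/def2-SVP//B3LYP-D3(BJ)/def2-SVP in the gas phase. Going from B3LYP-D3(BJ)/def2-SVP to B3LYP/def2-SVP//B3LYP-D3(BJ)/def2-SVP, in electronic energy in the gas phase, raises the barrier, counted from the minimum at the reactant end of the path, by 1.2 kcal/mol.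

Both the functional and the basis set differ in the two remaining levels. The first of these single points yields a 77.2 kcal/mol barrier in electronic energy above the minimum at the reactant end of the path at M06-2X/def2-TZVP//B3LYP-D3(BJ)/def2-SVP in the gas phase. For the whole step it yields a 43.7 kcal/mol reaction energy in electronic energy between the minima at the two ends of the path at M06-2X/def2-TZVP//B3LYP-D3(BJ)/def2-SVP in the gas phase. Going from B3LYP-D3(BJ)/def2-SVP to M06-2X/def2-TZVP//B3LYP-D3(BJ)/def2-SVP, in electronic energy in the gas phase, raises the barrier, counted from the minimum at the reactant end of the path, by 4.4 kcal/mol.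

The remaining single point comes with a 77.6 kcal/mol barrier in electronic energy above the minimum at the reactant end of the path at ωB97M-V/def2-TZVP//B3LYP-D3(BJ)/def2-SVP in the gas phase. Across the step it comes with a 42.7 kcal/mol reaction energy in electronic energy between the minima at the two ends of the path at ωB97M-V/def2-TZVP//B3LYP-D3(BJ)/def2-SVP in the gas phase. Going from B3LYP-D3(BJ)/def2-SVP to ωB97M-V/def2-TZVP//B3LYP-D3(BJ)/def2-SVP, in electronic energy in the gas phase, raises the barrier, counted from the minimum at the reactant end of the path, by 4.8 kcal/mol.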